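A: The forecaster thought of separating ions when it saw `O=C(NC1CC1)c1c(-c2ccc(C)c(c2)Cl)c2[n:4]ccnc2s1.C[CH2:7][Br:9]>>c1(C(NC2CC2)=O)c(c2c(s1)ncc[n+:4]2[CH2:7]C)-c1cc(Cl)c(C)cc1.[Br-:9]`.

B: What happens here is an SN2 attack on an alkyl halide by the ring nitrogen of a pyridine-type ring. What do the structures offer?

A: The substrate `c1c(c(C)ccc1-c1c2c(nccn2)sc1C(=O)NC1CC1)Cl` has a six-membered ring with two nitrogens, fused to a thiophene. The thiophene carries a cyclopropyl amide and an aryl ring bearing a methyl group and a chlorine. The bromoethane `C[CH2:7][Br:9]` has C7, its methylene carbon, bonded to Br9.

B: Which bonds change?

A: N4-C7 forms and C7-Br9 breaks, with bromide as the other product.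

B: What did that suggest for the barrier?

A: The forecaster reasoned that pulling the ions apart should raise the barrier. It judged the lone pair of N4 to be a weak nucleophile. It reasoned that the second ring nitrogen and the fused thiophene with its carboxamide would weaken that lone pair.

B: Would the surroundings of the two reacting atoms matter?

A: The forecaster thought the aryl ring near N4 should impede the approach, even once twisted. It expected the methyl group on C7 to add a further penalty.

B: Was anything expected to offset those costs?

A: It expected some relief from the polarisable ring system. It thought bromide should be a good leaving group.

B: And the geometry at the transition state?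

A: The forecaster pictured a late transition state. It expected C7-Br9 to be strongly stretched. It reasoned that the weak nucleophile and the impeded approach would keep N4-C7 on the long side.

B: Now the calculation. What stands behind its numbers?

A: The neural network potential OrbMol v2 yielded both geometries and energies. Counting starts at the complex of both partners, with gas-phase electronic energy, save where noted.

B: How high is the climb?

A: The reactants face a barrier of 37.5 kcal/mol. The blind guess of 33.0 kcal/mol for the barrier proved 4.5 kcal/mol too low. The path was traced from one starting conformer.

B: What about the new bond?

A: The optimised structures have N4-C7 at 1.50 Å at the path's end and N4-C7 measuring 1.95 Å at the saddle point. The forecast of 1.95 Å for N4-C7 was right to the printed digit.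

B: How much bond does each pair of atoms have at the saddle point?

A: Charges and Wiberg bond orders are those of GFN2-xTB. The computed structure shows an N4-C7 bond order of 0.42 in the transition structure and a C7-Br9 bond order of 0.41.

B: And the length of the bond to bromine?

A: Set side by side, the two pictures give C7-Br9 of length 1.96 Å in the path's first minimum and C7-Br9 measuring 2.61 Å at the saddle. The guess of 2.55 Å for C7-Br9 turned out 0.06 Å too short. The potential aims to copy ωB97M-V with def2-TZVPD.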